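`C=C[N:7]=[N+:2]=[N-:5].CC(C)OC[C:8]#[CH:9]>>C=C[n:7]1[n:2][n:5][cH:9][c:8]1COC(C)C`

`C=C[N:7]=[N+:2]=[N-:5].FC(F)(F)C[C:8]#[CH:9]>>C=C[n:7]1[n:2][n:5][cH:9][c:8]1CC(F)(F)F`

Read from left to right, both reactions drawn here are of one class: each is a 1,3-dipolar cycloaddition of an azide to an alkyne.

Single change between the two: the isopropoxy member has an isopropoxy group on the alkyne partner where the trifluoromethyl member has a trifluoromethyl group. The azide is the same in both, vinyl azide, with the vinyl group on N7, N2 in the middle of the nitrogen chain and N5 at its end. Each alkyne is terminal: C9 carries the hydrogen, and C8 carries a methylene carbon. The changed group hangs on that methylene, through its oxygen in the isopropoxy member and through the carbon bearing three fluorines in the trifluoromethyl member. It sits on neither reacting carbon; the methylene stands between it and C8.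

In both reactions two bonds form, N7-C8 and N5-C9, and nothing is drawn as breaking. C8-C9, the triple bond of the alkyne, and N2-N5 of the azide both end up as bonds inside the new ring. Each product is a triazole, a ring of five atoms. Going round it: N7, N2, N5, C9, C8. The vinyl group stays on N7, C9 keeps its hydrogen, and C8 carries the methylene with the changed group.

A barrier means, for both members, the height above the separated molecules; the level and the medium stay the same throughout: B3LYP-D3(BJ)/def2-SVP, in the gas phase; both kinds of energy are asked on one set of geometries, optimised at B3LYP-D3(BJ)/def2-SVP, with the harmonic frequencies from there; at 1.0 kcal/mol or less a gap counts as too close to call; a free energy here means 298.15 K and an ideal gas at 1 atm for every molecule; from two separated molecules a barrier in free energy also counts the free motion that is lost when the two move as one at the saddle point, which the electronic energy leaves out.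

For the isopropoxy member the barrier in electronic energy is 10.4 kcal/mol, for the trifluoromethyl member it is 13.9 kcal/mol; between the two lies a gap of 3.5 kcal/mol, the isopropoxy member being the lower.

In free energy the calculation gives 24.0 kcal/mol for the isopropoxy member and 25.7 kcal/mol for the trifluoromethyl member; between the two lies a gap of 1.7 kcal/mol, the isopropoxy member being the lower.

From electronic energy to free energy the isopropoxy member's barrier moves by +13.6 kcal/mol and the trifluoromethyl member's by +11.8 kcal/mol: the gap (the trifluoromethyl member's barrier less the isopropoxy member's) goes from +3.5 kcal/mol to +1.7 kcal/mol and so moves by 1.8 kcal/mol.

For the 420 pairs counted in this class, which 327 reactions make up, a gap moves by 0.5 kcal/mol in the median where a barrier moves by 12.5 kcal/mol (sizes alone), and by 1.0 kcal/mol or less in eight pairs of ten; among the 226 pairs with a called gap in electronic energy the order is the same in free energy for 165, the other way round for 3 and too close to call for 58; this pair is one of those counted.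

When a further pair of the class is taken up, take the gap in electronic energy as the estimate of the gap in free energy, usually to within 1.0 kcal/mol; against a gap's 0.5 kcal/mol, a barrier's own median move is 12.5 kcal/mol: twice as much or more; how true the harmonic treatment is lies outside these numbers.

For this pair the gap's move is 1.8 kcal/mol: beyond the 1.0 kcal/mol of eight in ten; the order of the two holds, with the isopropoxy member the lower in electronic energy as in free energy.

How often such an estimate holds was counted on some computed cases of the class; for further cases it may hold less often.

Outside that comparison, on the same geometries, the more reliable ωB97M-V/def2-TZVP gives electronic barriers of 18.0 kcal/mol for the isopropoxy member and 20.2 kcal/mol for the trifluoromethyl member. In free energy, by the same corrections as above, they become 31.6 kcal/mol for the isopropoxy member and 32.0 kcal/mol for the trifluoromethyl member, so there the two barriers are too close to rank.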